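`Br[C:9]([CH:4]=[CH2:3])=[CH2:6].COC(=O)[CH:1]=[O:7]`

Bromine sits on C9, an inner carbon of the four-carbon chain in `Br[C:9]([CH:4]=[CH2:3])=[CH2:6]`, and C9 is itself one of the reacting atoms. One neighbour of C9 is C6, a methylene end joined to it by a double bond. The other neighbour is C4, which carries one hydrogen and is double-bonded to the second methylene end, C3. Bromine is the one substituent on this chain.

The partner is methyl glyoxylate, `COC(=O)[CH:1]=[O:7]`. Its aldehyde carbon C1 carries one hydrogen, is double-bonded to the oxygen O7, and has the methyl ester group attached directly. The ester group therefore stands right next to the aldehyde double bond, and its own atoms take no part in the bond changes.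

The two ends of the chain join the two ends of the aldehyde double bond. C6-C1 forms, a new carbon-carbon bond, and C3-O7 forms, a new carbon-oxygen bond. In the same step, C1-O7 drops to a single bond. C6-C9 drops to a single bond, C4-C3 drops to a single bond, and C9-C4 rises to a double bond. Two bonds form and no bond breaks outright.

The product is `COC(=O)[C@H:1]1[CH2:6][C:9](Br)=[CH:4][CH2:3][O:7]1`, a six-membered ring of one oxygen and five carbons, running O7, C1, C6, C9, C4, C3 and back to O7. The ester group ends up on C1, next to the ring oxygen, and C1 keeps its hydrogen and is drawn with one configuration. Bromine stays on C9, at one end of the ring's double bond. C6 is now a methylene between C1 and C9, and C3 is a methylene between C4 and O7.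

As drawn, this reaction is a hetero-Diels-Alder reaction of a diene with a heterodienophile; a card of that class is counted over 30 such reactions that we have computed ourselves, each with a path that joins its two ends; all of them are computed here along the path that takes the endo approach, and pair a 2-substituted open-chain diene with an aliphatic aldehyde. Energies are electronic energies at ωB97M-V/def2-TZVP//B3LYP-D3(BJ)/def2-SVP in the gas phase; a barrier counts from the separated molecules. Eight of ten barriers of the card lie between 19.1 kcal/mol and 29.4 kcal/mol; the median is 27.0 kcal/mol. As an estimate for a member left out, the median of the others has a mean absolute error of 2.6 kcal/mol; for 60% of the members it lies within two kcal/mol. Left out in its turn, this reaction is given 27.0 kcal/mol. The barrier from the calculation itself is 17.2 kcal/mol. Among the card's barriers this one lies under the lower end of the span that holds eight of ten. The estimate missed by 9.8 kcal/mol, too high; that is larger than the card's mean error of 2.6 kcal/mol. At the saddle point, C6-C1 measures 2.03 Å to 2.10 Å in eight of ten of the card's reactions, 2.06 Å by the card's estimate and 2.07 Å in the calculation; C3-O7 measures 1.95 Å to 2.04 Å in eight of ten of the card's reactions, 2.00 Å by the card's estimate and 2.02 Å in the calculation. Judged by how far the bond changes have come, the transition state is central.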